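A forecaster who sees only the drawn structures has the connectivity, the list of bonds that change and the question asked; no energy, no optimised geometry and no bond order is available. The reaction is `[O:8]=[CH2:4].CC[C:3]([O:6]C)=[CH2:2]>>CC[C:3]#[CH:2].C[O:6][CH2:4][OH:8]`. In the naming used below, partner A is `[CH2:4]=[O:8]`, which bears C4 and O8, and partner B is `[CH2:2]=[C:3](CC)[O:6]C`, which bears C2, C3, H2 and O6. Reading the drawing, C4-O6 forms and O8-H2 forms, while H2-C2 breaks and O6-C3 breaks. The methoxy group and a vinylic hydrogen pass from one molecule to the other, and the reacting atoms C4, O6, C3, C2, H2 and O8 form a ring of six atoms at the transition state. What remains of the four-carbon chain is `C#CCC`, and the other product is `COCO`.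

The forecaster reasoned that the vinylic carbon-oxygen bond is strong because the oxygen lone pair is conjugated with the double bond. It reasoned that the vinylic carbon-hydrogen bond is strong too, and that both would have to be given up in the same step. The new triple bond was thought to be poor compensation for that cost, so the step should run against a marked rise in energy. The forecaster argued that the barrier would have to lie above that rise, and that no allylic weakening would help the breaking bonds. The forecaster also assumed that the ethyl group would change next to nothing. From the expected rise in energy the forecaster inferred a saddle point that should look like the products. The forming carbon-oxygen contact should then already be fairly short, and the breaking carbon-oxygen bond should be considerably stretched.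

The geometry comes before the energy. In the optimised saddle point the forming contact appears as C4-O6 measuring 1.55 Å at the transition state, against C4-O6 measuring 1.41 Å at the product end of the path. On this distance, the blind forecast of 1.95 Å for C4-O6 at the transition state came out 0.40 Å too long. The bond that releases the methoxy group starts as O6-C3 measuring 1.36 Å at the reactant end of the path and is found as O6-C3 measuring 1.70 Å at the transition state. The forecast of 1.85 Å for O6-C3 came out 0.15 Å too long, which counts as a hit. The hydrogen in transit sits between its two neighbours, with H2-C2 measuring 1.58 Å and O8-H2 measuring 1.10 Å. The vibration that carries the system over the saddle point has a single imaginary frequency of 614i cm-1, and of the stretching of the four forming and breaking bonds in the imaginary mode, H2-C2 makes up 58%.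

How much of each bond is left is a matter of bond orders; bond orders are Wiberg bond orders in the IAO basis and charges are IAO charges, at B3LYP-D3(BJ)/def2-SVP. For the methoxy transfer, C4-O6 has covered 77% of the way to its product bond order at the transition state, and O6-C3 has covered 48% of the way to its product bond order. For the hydrogen transfer, H2-C2 and O8-H2 are about equally far along at the transition state. Over the whole ring, on average the four forming and breaking bonds stand at 64% of their change in bond order at the transition state, and the calculation assigns a synchronicity of 0.91 at the transition state. Where the saddle point lies on the path: the blind forecast that the transition state would be late holds: the saddle point is late.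

The energy is the remaining question. By convention, energies are given in electronic energy at ωB97M-V/def2-TZVP//B3LYP-D3(BJ)/def2-SVP in the gas phase, unless something else is named, and a barrier is counted from the separated molecules. The cost of bringing each molecule into its shape at the saddle point can be separated from what the two shapes recover on contact: the 25.7 kcal/mol of electronic energy to distort partner A, the 79.2 kcal/mol of electronic energy to distort partner B and the electronic interaction energy of -50.2 kcal/mol between them add up to the barrier of 54.7 kcal/mol in electronic energy above the separated molecules at B3LYP-D3(BJ)/def2-SVP in the gas phase. Between the two sides of the equation the calculation finds a reaction energy of 19.0 kcal/mol in electronic energy between the separate, relaxed molecules of the two sides at ωB97M-V/def2-TZVP//B3LYP-D3(BJ)/def2-SVP in the gas phase. A second functional on the same geometries yields a 56.6 kcal/mol barrier in electronic energy above the separated molecules at M06-2X/def2-TZVP//B3LYP-D3(BJ)/def2-SVP in the gas phase. The reference value is a 57.0 kcal/mol barrier in electronic energy above the separated molecules at ωB97M-V/def2-TZVP//B3LYP-D3(BJ)/def2-SVP in the gas phase. The blind forecast of 65.0 kcal/mol for the barrier in electronic energy above the separated molecules at ωB97M-V/def2-TZVP//B3LYP-D3(BJ)/def2-SVP in the gas phase came out 8.0 kcal/mol too high.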